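On the silicon you see two methyl groups, and on the sulfur a hydrogen and a benzyl group with a chlorine at the ortho position of its ring: `C[Si-:8](C)[S@@H+:6]Cc1ccccc1Cl>>C[SiH:8](C)[S:6]Cc1ccccc1Cl`. As drawn, from left to right, this step is a shift of a hydrogen from sulfur to silicon in the Lewis adduct of a silylene with a single thiol molecule, the second half of the insertion into the S-H bond, computed in the gas phase. What is the molecule on the left? It is a single species with two formal charges of opposite sign, negative on Si8 and positive on S6, and these two atoms are bonded to each other. Count the electrons as drawn and you find that Si8 has three bonds and one lone pair, while S6 has three bonds and one lone pair as well. What is the molecule on the right? It is a neutral silane, with one hydrogen on the silicon, and its sulfur bears the benzyl group. Which bonds differ between the two sides? One bond is new on the product side, Si8-H6. One bond is gone from it, S6-H6. And the atoms themselves? On the right, Si8 has four bonds and no lone pair, S6 has two bonds and two lone pairs, and neither atom bears a formal charge. The two reaction energies told here are taken between the reactant and the product, each at its lowest located minimum, as the product side's energy less the reactant side's; a single level serves throughout, B3LYP-D3(BJ)/def2-SVP in the gas phase, for geometries and harmonic frequencies too; in this class one molecule becomes another; for the free energies every species is an ideal gas at 1 atm and 298.15 K; the entropy term is minus the temperature times the change of entropy, product side less reactant side, a plus sign for entropy lost. For this step the calculation gives a reaction energy of -50.9 kcal/mol in electronic energy and of -50.4 kcal/mol in free energy: its correction is +0.5 kcal/mol. The number of molecules stays the same, so translation and nearly all rotation carry over: the entropy term alone comes to +0.1 kcal/mol; zero-point energy and thermal enthalpy account for the other +0.4 kcal/mol of the correction. For the 17,607 computed steps of whatever class in which one molecule becomes another, the largest with 26 non-hydrogen atoms, the median correction is +0.1 kcal/mol, four in five from -1.6 kcal/mol to +3.1 kcal/mol; where no class is known, the rule by the count of molecules adds nothing to the electronic reaction energy; keep a margin of 3.0 kcal/mol. The 141 steps counted for this class have their median correction at +1.3 kcal/mol, and four in five of the corrections lie between +0.5 kcal/mol and +2.2 kcal/mol; the step told here stands at the lower end of that range. For a further step of the class: add 1.3 kcal/mol to its electronic reaction energy to obtain the one in free energy; margin 0.9 kcal/mol, that range's farthest reach from its median, which covers at least four in five of the counted steps; it is the correction's spread that the margin measures: how accurate the reaction energy is at this level is another matter; the class's margin, 0.9 kcal/mol, is more than half of its median correction's 1.3 kcal/mol: the class's rule tells the sign of the correction rather than its size. Here the rule by the count of molecules leaves -50.9 kcal/mol as it stands, and the calculation gives -50.4 kcal/mol: a gap of 0.5 kcal/mol, inside that rule's margin of 3.0 kcal/mol. By the class's median, -50.9 kcal/mol plus 1.3 kcal/mol, the estimate for this step is -49.6 kcal/mol: a gap of 0.8 kcal/mol to the computed -50.4 kcal/mol, inside the class's margin of 0.9 kcal/mol; on this step the rule by the count of molecules is the closer of the two.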